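`CN(N)C[CH:5]([OH:6])[CH2:2]C`

Start with the carbon that carries the hydroxyl group. That carbon is C5, and it has four neighbours: the oxygen O6, the hydrogen H5, the methylene carbon C2 of an ethyl group, and a second methylene that leads to a nitrogen. That nitrogen carries a methyl group and an amino group and stands two bonds away from C5. So this is a plain secondary alcohol with a hydrazine unit on one arm. C2 carries a methyl group and two hydrogens of its own.

As drawn, the step is `CN(N)C[CH:5]([OH:6])[CH2:2]C>>[H]/[O+:6]=[C-:5]/CN(C)N.C[CH3:2]`. Taken apart, the alcohol `C[CH2:2][CH:5]([OH:6])CN(C)N` gives `[H]/[O+:6]=[C-:5]/CN(C)N` and ethane, `C[CH3:2]`. Reading the labels across the arrow, C5-H5 breaks, C5-C2 breaks and C2-H5 forms, so two bonds break and one forms, all in the same step. What stays behind has C5 with only two neighbours, O6 and the methylene carbon. It is drawn with a formal negative charge on C5, a formal positive charge on O6 and a double bond between them, so C5-O6 gains double-bond character. No bond on the nitrogen arm changes, and nothing changes on the methyl group of C2. At the transition state C5, C2 and H5 make a ring of three atoms, and C5-O6 lies outside it.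

What should such a step cost? The forecaster reasoned that a carbon-carbon bond and a carbon-hydrogen bond would be lost for one new carbon-hydrogen bond and a partial donation from oxygen to carbon. That should make the step uphill. The forecaster thought the oxygen would donate into the empty orbital at C5 and make the carbene end reachable. The barrier should then be the uphill cost plus a further climb for the reverse insertion into a carbon-hydrogen bond. It reasoned that so uphill a step should have a transition state that resembles the products and lies late on the path.

The forecaster expected C5-C2 to lengthen first. C5-H5 should then weaken as H5 swings toward C2. C2-H5 should be completed only at the end, as ethane separates. So C5-H5 should change before C2-H5. Such a path would fall into two stages: a carbon-carbon stretching stage and then a hydrogen-transfer stage.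

Now to the calculation, and a word on how its energies count: barriers are counted from the minimum at the reactant end of the path; unless something else is named they are given in electronic energy, in the gas phase, at B3LYP-D3(BJ)/def2-SVP. The bond orders are of Wiberg's kind, in the IAO basis. Two things are worth watching as we follow the path from the alcohol end: where the top of the climb comes, and how the bonds around H5 move.

How high is that top? The calculation gives a barrier of 80.6 kcal/mol in electronic energy above the minimum at the reactant end of the path at B3LYP-D3(BJ)/def2-SVP in the gas phase. Beside it stands a barrier of 86.2 kcal/mol in electronic energy above the minimum at the reactant end of the path at ωB97M-V/def2-TZVP//B3LYP-D3(BJ)/def2-SVP in the gas phase. The blind forecast of 90.0 kcal/mol for the barrier in electronic energy above the minimum at the reactant end of the path at B3LYP-D3(BJ)/def2-SVP in the gas phase came out 9.4 kcal/mol too high.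

Where on the path does the top stand? The transition state comes at 36% of the stretch of the path in which the bonds change. The blind forecast that the transition state would be late does not hold: judged by how far the bond changes have come, the transition state is early.

Now look at H5 and the two carbons on either side of it. 50% into the stretch of the path in which the bonds change, the electronic energy at B3LYP-D3(BJ)/def2-SVP in the gas phase stands at 76.5 kcal/mol above the minimum at the reactant end of the path; C2-H5 is 1.17 Å long (bond order 0.64), C5-H5 is 1.43 Å long (0.31), C5-C2 is 2.38 Å long (0.28).

Do the bonds change together or one after the other? C5-C2 is half changed at 38% of the stretch of the path in which the bonds change, C5-H5 is half changed at 42% of that stretch and C2-H5 is half changed at 42% of that stretch. On the timing: the blind forecast that C5-H5 would change before C2-H5 along the path stays open: the calculation does not settle it. As to the shape of the path, the forecast that the path would run in two stages does not hold: the path runs in one stage.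

The same three bonds are worth one more look further on. 97% into the stretch of the path in which the bonds change, the electronic energy at B3LYP-D3(BJ)/def2-SVP in the gas phase stands at 66.4 kcal/mol above the minimum at the reactant end of the path; C2-H5 is 1.11 Å long (bond order 0.91), C5-H5 is 2.04 Å long (0.05), C5-C2 is 2.82 Å long (0.05). At 97% of that stretch the path is not yet at its end: the energy there lies 4.4 kcal/mol above the minimum at the product end of the path. The step carries a 62.0 kcal/mol reaction energy in electronic energy between the minima at the two ends of the path at B3LYP-D3(BJ)/def2-SVP in the gas phase.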